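Begin at the reactant end of the path, before any bond has started to change. You have two separate molecules there, and the step as drawn is `Br[C:8]#[N+:1][O-:9].O=C1C=CC(=O)[CH:7]=[C:2]1Cl>>O=C1C=CC(=O)[C@H:7]2[O:9][N:1]=[C:8](Br)[C@@:2]12Cl`. The step drawn here, read from left to right, is a 1,3-dipolar cycloaddition of a nitrile oxide to an alkene.

What are the two molecules? On the left stands `[O-:9][N+:1]#[C:8]Br`, a nitrile oxide with a bromine on its carbon. Its chain runs from the bromine through C8 and N1 to O9. C8 and N1 are joined by a triple bond, N1 carries the formal plus charge and O9 the formal minus charge. Beside it stands `O=C1C=CC(=O)[C:2](Cl)=[CH:7]1`, a chlorobenzoquinone: a six-membered ring with two carbonyl groups and two carbon-carbon double bonds. The double bond that reacts is C2-C7.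

What sits on the reacting atoms? C8 bears the bromine. C2 bears the chlorine and is bonded to a carbonyl carbon. C7 bears a hydrogen and is bonded to the other carbonyl carbon. You can treat C8 and O9 as the two ends of the nitrile oxide, and C2 and C7 as the two ends of the alkene.

Which bonds form? Read them off the labels: there are two, C8-C2 and O9-C7. The carbon of the nitrile oxide goes to the carbon that bears the chlorine, and its oxygen goes to the carbon that bears the hydrogen. And which bonds break? None does in the drawing. C2-C7 drops to a single bond. C8-N1, triple on the left, is a double bond on the right. O9-N1 stands as a single bond on both sides of the arrow, and the formal charges are gone on the right.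

What do you have at the far end of the path? The product is `O=C1C=CC(=O)[C@:2]2(Cl)[C:8](Br)=[N:1][O:9][C@H:7]12`. The atoms C2, C8, N1, O9 and C7 close a new ring on the six-membered ring, and the two rings share C2-C7. C2 now carries the chlorine, C8, C7 and a carbonyl carbon. C7 keeps its hydrogen and carries O9. The bromine stays on C8. Both carbonyl groups and the other carbon-carbon double bond of the quinone ring are untouched. At the saddle point the reacting atoms form a ring of five atoms.

Counted from the complex of the two partners, the energies are electronic, at B3LYP-D3(BJ)/def2-SVP in the gas phase; how far a bond has come is measured by the share made of its change in Wiberg bond order from end to end of the path. This step's barrier is 14.0 kcal/mol and its reaction energy -27.2 kcal/mol. At the saddle point C8-C2 measures 2.19 Å (bond order 0.30) and O9-C7 measures 2.22 Å (bond order 0.25). 29%: so far, on the mean, the two forming bonds have come at the saddle point; over 1,461 steps of the class, computed alike, the median is 26%, and the middle eight tenths run from 21% to 31%: this step lies inside that span. Cut in two at their median reaction energy, -34.6 kcal/mol, these steps part so: the more downhill half has its saddle points at a median of 24%, the other half at 29%: in this class the bonds have come less far at the saddle points of the more downhill steps; this step is of the less downhill half. The 87 classes computed alike, cut in three by their median reaction energies: in the most downhill third (-107.9 kcal/mol to -31.5 kcal/mol) the classes' saddle points lie at a median of 27%, in the middle third at 39%, in the third at the uphill end (-9.5 kcal/mol to +39.7 kcal/mol) at 51%; this step's class, at -34.6 kcal/mol, is of the first third; for related steps textbooks know this direction, the more downhill the earlier the saddle point, as the Hammond postulate. In this step's class the bonds have come within 5 points of the class's median in eight of ten or more of the steps: so much to allow for on a next step of the class; less far the more downhill that next step is. For steps of this kind the more reliable ωB97M-V/def2-TZVP puts the reaction energy about 10 kcal/mol lower than B3LYP-D3(BJ)/def2-SVP does, which would make it about -37 kcal/mol for this step. At ωB97M-V/def2-TZVP the median reaction energy for this step's class would be about -45 kcal/mol in place of -34.6 kcal/mol.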